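How is the barrier of this step between an aryl azide and vinyl acetate corrected, and what margin do I keep on a further reaction of the same class?

Let us start with what sits at the reacting atoms, as drawn in `FC(F)(F)c1ccc([N:7]=[N+:4]=[N-:3])cc1.CC(=O)O[CH:6]=[CH2:1]>>CC(=O)O[C@H:6]1[N:7](c2ccc(C(F)(F)F)cc2)[N:4]=[N:3][CH2:1]1`. As drawn, from left to right, this step is a 1,3-dipolar cycloaddition of an azide to an alkene.

The azide is a chain of three nitrogens on a benzene ring. N7 is the atom joined to the ring, N4 is the middle atom with a formal plus charge, and N3 is the end atom with a formal minus charge and no substituent. Para to N7 the ring carries a trifluoromethyl group. The partner is vinyl acetate, a two-carbon alkene with an acetate on one end. C6 bears the acetate oxygen and one hydrogen, and C1 is a methylene end with two hydrogens.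

The two ends of the alkene differ, and so do the two ends of the azide, which leaves the question of which end meets which. The drawing answers it: the substituted carbon C6 pairs with N7, and the methylene end C1 pairs with N3.

Now the bonds, one at a time. Two bonds form in this step. N7-C6 is one new bond, and N3-C1 is the other new bond. N7-N4, drawn as a double bond in the azide, drops to a single bond. C6-C1, the alkene double bond, drops to a single bond. At the saddle point the reacting atoms N7, N4, N3, C1 and C6 form a ring of five atoms.

The product is a new five-membered ring, with the aryl group on N7, the acetate on the stereocentre C6, and a double bond between N3 and N4.

In this class two molecules meet at the saddle point; level, geometries and harmonic frequencies: B3LYP-D3(BJ)/def2-SVP, gas phase; both barriers count from the separated molecules. The energy that vibrations keep at absolute zero, the zero-point energy, differs between starting point and saddle point: that difference is added. In electronic energy 9.9 kcal/mol, with zero-point energy 11.1 kcal/mol: this reaction's correction comes to +1.2 kcal/mol. Four in five of 470 counted reactions of the class show a correction from +0.9 kcal/mol to +1.4 kcal/mol, median +1.1 kcal/mol. Adding 1.1 kcal/mol to the electronic barrier of each of these reactions gave the one with zero-point energy to within 0.3 kcal/mol in at least four cases in five: the margin to keep. Here: 9.9 kcal/mol plus 1.1 kcal/mol makes 11.0 kcal/mol, against 11.1 kcal/mol computed: 0.1 kcal/mol apart, inside the margin.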